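Note to self: read the drawing, then the numbers. The reaction as drawn: `C[C@@H:8]1[CH:2]=[C:4](c2cccnc2)[O:9]1>>C/[CH:8]=[CH:2]/[C:4](c1cccnc1)=[O:9]`. As drawn, from left to right, this step is a four-electron ring opening of a 2H-oxete. C8 carries a methyl group and a hydrogen and is the one stereocentre in the reactant. C4 carries a pyridine ring, bonded through the ring carbon beta to the nitrogen, and C2 carries a hydrogen. The reactant's four-membered ring runs C8, C2, C4, O9, with its double bond between C2 and C4. O9-C8 breaks. C2-C8 rises to a double bond, drawn E. O9-C4 rises to a double bond. C4-C2 drops to a single bond. O9 starts with two bonds, to C4 and C8, and ends as a carbonyl oxygen on C4 alone, with C4 now a ketone carbon between the pyridine ring and C2. In the product C8 and C2 each carry one hydrogen, and the E label places the methyl group and C4 on opposite sides of that double bond. The product is an open-chain enone, and it has no stereocentre.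

Barriers are told in electronic energy, at B3LYP-D3(BJ)/def2-SVP; each barrier stands above the reactant at its lowest located minimum; every structure stays as optimised in the gas phase; a solvent model changes the energy alone. This step's barrier stands at 22.8 kcal/mol in the gas phase and at 21.9 kcal/mol in a conductor-like polarizable continuum model of toluene, and the shift is -0.9 kcal/mol. Across the 318 steps counted in this class, a median shift of -0.9 kcal/mol is found, and a span of -1.3 kcal/mol to -0.4 kcal/mol for eight of ten; this step, itself counted, lies within that span. If a further step of this class is in question, to get the barrier in the conductor-like model of toluene, take 0.9 kcal/mol off the one in the gas phase; the margin that goes with the estimate is 0.5 kcal/mol, the farthest that the span runs from its median; the margin is on the shift alone, not on how true the continuum model is; the margin of this class is larger than half of its median shift (0.5 kcal/mol against 0.9 kcal/mol): in eight of ten counted steps the barrier shifts the same way, by -1.3 kcal/mol at one end and -0.4 kcal/mol at the other. For the step at hand, 22.8 kcal/mol less 0.9 kcal/mol gives 21.9 kcal/mol, the very value computed in the conductor-like model of toluene, to the tenth; the barrier in the gas phase, left as it is, lies 0.9 kcal/mol from the value computed in the conductor-like model of toluene.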